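On seeing `[CH2:5]=[C:2]([O:1][CH2:9]/[CH:7]=[CH:3]/COC)N(C)C` and `[CH2:9]=[CH:7][C@H:3](COC)[CH2:5][C:2](=[O:1])N(C)C`, the forecaster thought of a rearrangement in which six atoms pass their bonds round a ring. The structures as drawn say what has to happen. O1 links the allylic carbon C9 to C2, and C2 carries a dimethylamino group and the terminal methylene carbon C5. Between C9 and the methoxymethyl group lie the alkene carbons C7 and C3. In the product C5-C3 is a new bond and O1-C9 is broken. C2-O1 rises to a double bond, C9-C7 rises to a double bond, C5-C2 drops to a single bond, and C7-C3 drops to a single bond.

How high would the climb be? The forecaster reasoned that the lone pair of the dimethylamino group on C2 donates into the vinyl fragment. It reasoned that this donation should steady the oxygen-bearing fragment while the link to the allyl part gives way. The forecaster argued that the same conjugation should steady the amide of the product, so that the step would release much energy. Both effects were expected to bring the barrier down. The methoxymethyl group was expected to count for little beyond a small addition to the barrier.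

How long would the two changing bonds be at the saddle point? The forecaster reasoned that the amino group should encourage the breaking of the carbon-oxygen bond. It expected that bond to be stretched and the new carbon-carbon contact to be still long.

Where on the way from reactant to product would the saddle point lie? The forecaster judged both bonds to be roughly midway between their values at the two ends, so it guessed a central transition state.

Now the geometry of the optimised saddle point. The reacting atoms form a ring of six atoms in a chair, and the structure has a single imaginary frequency of 496i cm-1. The bond that forms comes out as C5-C3 at 2.37 Å at the transition state, against C5-C3 at 1.55 Å at the product end of the path. For this distance, the blind forecast of 2.30 Å for C5-C3 at the transition state was 0.07 Å too short, which counts as a hit.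

The next question is the bond that breaks. The path starts with O1-C9 at 1.44 Å at the reactant end of the path, and the saddle point has O1-C9 at 1.85 Å at the transition state. The forecast of 1.98 Å for O1-C9 was 0.13 Å too long, which counts as a hit.

The energy follows the geometry. One convention applies here: what follows is free energy (low modes after Grimme, 1 atm) at ωB97M-V/def2-TZVP on geometries from B3LYP-D3(BJ)/def2-SVP in the gas phase wherever nothing else is named, with each barrier counted from the minimum at the reactant end of the path. The calculation finds a barrier of 23.8 kcal/mol in free energy (low modes after Grimme, 1 atm) above the minimum at the reactant end of the path at ωB97M-V/def2-TZVP//B3LYP-D3(BJ)/def2-SVP in the gas phase. As to the height, the blind forecast of 23.0 kcal/mol for the barrier in free energy (low modes after Grimme, 1 atm) above the minimum at the reactant end of the path at ωB97M-V/def2-TZVP//B3LYP-D3(BJ)/def2-SVP in the gas phase was 0.8 kcal/mol too low, which counts as a hit. At the other end of the path stands a -31.4 kcal/mol reaction energy in free energy (low modes after Grimme, 1 atm) between the minima at the two ends of the path at ωB97M-V/def2-TZVP//B3LYP-D3(BJ)/def2-SVP in the gas phase.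

How far have the bonds come at the saddle point? A word on terms: by bond order is meant the Wiberg bond order in the IAO basis, by charge the IAO charge, at B3LYP-D3(BJ)/def2-SVP. The optimised structure has C5-C3 with a bond order of 0.30 at the transition state and O1-C9 with a bond order of 0.49. Measured against their whole change, C5-C3 stands at 31% of its change in bond order, and O1-C9 stands at 47% of its change in bond order. The other bonds of the ring appear as C2-O1 with a bond order of 1.28, C9-C7 with a bond order of 1.34 and C5-C2 with a bond order of 1.43, beside C7-C3 with a bond order of 1.53. The ring as a whole has a synchronicity of 0.79 at the transition state, and along the path the bonds change in one stage.

What remains is the place of the saddle point on the way. On average the two forming and breaking bonds stand at 39% of their change in bond order at the transition state. On that question of place, the blind forecast that the transition state would be central does not hold: the saddle point is early.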